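`C[SiH2:8][CH2:9]/[CH:7]=[CH:3]/c1ccc(F)cc1>>C[SiH2:8][C@H:3](c1ccc(F)cc1)[CH:7]=[CH2:9]`

`C[SiH2:8][CH2:9]/[CH:7]=[CH:3]/C1OCCO1>>C[SiH2:8][C@H:3](C1OCCO1)[CH:7]=[CH2:9]`

As drawn, from left to right, either reaction is a 1,3-silyl shift of an allylsilane.

One group is all that differs between the two drawings: the 4-fluorophenyl member has a 4-fluorophenyl group on C3, and the 1,3-dioxolan-2-yl member has a 1,3-dioxolan-2-yl group on that same atom. The 4-fluorophenyl group is a benzene ring with fluorine opposite the point of attachment. The 1,3-dioxolan-2-yl group is a five-membered ring with two oxygens, attached through the carbon between them. The rest of each starting molecule is the same: a silicon, Si8, carrying a methyl group and two hydrogens, sits on the methylene carbon C9, and C9 is bonded to C7, which is double-bonded to C3. In both members, Si8-C3 forms and Si8-C9 breaks. In the same step, C7-C3 drops to a single bond and C9-C7 rises to a double bond. The changed group stands directly on C3, the atom that gains the bond to silicon, and it stays there. Each product is again an allylsilane: C3 carries Si8, one hydrogen, the changed group and C7, and C9 is now the methylene end of a terminal double bond.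

The geometries come from the gas phase for both media; the barriers are given in electronic energy, all of them at B3LYP-D3(BJ)/def2-SVP; gaps of 1.0 kcal/mol or less are left uncalled; a barrier means, for both members, the height above the reactant at its lowest located minimum. In the gas phase one finds a barrier of 47.9 kcal/mol for the 4-fluorophenyl member and of 51.2 kcal/mol for the 1,3-dioxolan-2-yl member, a gap of 3.3 kcal/mol with the 4-fluorophenyl member as the lower. In a conductor-like polarizable continuum model of acetonitrile the calculation gives 46.8 kcal/mol for the 4-fluorophenyl member and 50.4 kcal/mol for the 1,3-dioxolan-2-yl member; the gap is 3.6 kcal/mol, and the lower barrier is the 4-fluorophenyl member's. With the change of medium the 4-fluorophenyl member's barrier moves by -1.1 kcal/mol and the 1,3-dioxolan-2-yl member's by -0.8 kcal/mol; the 1,3-dioxolan-2-yl member's barrier less the 4-fluorophenyl member's makes a gap of +3.3 kcal/mol before the change and of +3.6 kcal/mol after, a move of 0.3 kcal/mol. Among 257 counted pairs that 198 reactions of the class form, the sizes of the moves have these medians: 1.1 kcal/mol for a barrier, 0.3 kcal/mol for a gap; for eight of ten gaps the move is 0.9 kcal/mol or less; of the 166 pairs whose gap is called in the gas phase, the order in the conductor-like model of acetonitrile is the same in 160, the reverse in none and too close to call in 6; this pair is one of those counted. For a further pair of this class, take the gap in the gas phase as the estimate of the gap in the conductor-like model of acetonitrile, usually to within 0.9 kcal/mol; the barriers themselves move at least twice as far: 1.1 kcal/mol in the median against 0.3 kcal/mol; these numbers leave aside how near the continuum model comes to the truth. With 0.3 kcal/mol, the move of this pair's gap lies within the allowance of 0.9 kcal/mol; the order of the two holds, with the 4-fluorophenyl member the lower in the gas phase as in the conductor-like model of acetonitrile.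

How often such an estimate holds was counted on some computed cases of the class; for further cases it may hold less often.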